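`CC(=O)Oc1cc[n:5]cc1.[CH2:8]1[O:6][O:9]1`

Which bonds have to be made and broken among N5, O6, O9 and C8 in `CC(=O)Oc1cc[n:5]cc1.[CH2:8]1[O:6][O:9]1>>CC(=O)Oc1cc[n+:5]([O-:6])cc1.[CH2:8]=[O:9]`?

The step drawn here, read from left to right, is an oxidation of a pyridine at nitrogen to its N-oxide by a dioxirane.

What does the pyridine bring to the step? Its six-membered ring holds five carbons and the nitrogen N5. N5 carries no hydrogen and no formal charge, and it is bonded to two ring carbons, each of which bears one hydrogen. The ring carbon para to N5 bears an acetoxy group.

What does the dioxirane bring? It is a three-membered ring of C8, O6 and O9. C8 is a methylene carbon with two hydrogens, bonded to both oxygens, and the two oxygens are joined to each other by a single bond.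

Which bonds change? N5-O6 forms, and this is the one new bond to the pyridine. O6-O9 breaks and O6-C8 breaks, so the three-membered ring opens and O6 has no bond left to the other two ring atoms. O9-C8 rises to a double bond.

What is new in the products? N5 bears a formal positive charge, and O6, bonded to N5 alone, bears a formal negative charge. C8 and O9 form a separate molecule, formaldehyde.

One level throughout, B3LYP-D3(BJ)/def2-SVP, geometries and harmonic frequencies included; 298.15 K, ideal gases at 1 atm each; in this class two molecules meet at the saddle point; each barrier is taken from the separated molecules. Three terms lead from the electronic barrier to the free energy of activation: zero-point energy, thermal enthalpy, and minus the temperature times the entropy, each as a change. The electronic barrier of this step, 10.2 kcal/mol, becomes 20.4 kcal/mol in free energy: the correction amounts to +10.2 kcal/mol. The entropy term alone comes to +10.4 kcal/mol: at the saddle point two molecules move as one unit, and free motion has turned into vibration.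

Counted over 33 of the class's steps, the correction has a median of +11.9 kcal/mol; the middle four fifths reach from +9.9 kcal/mol to +12.5 kcal/mol; the step told here lies inside that range. With only the electronic barrier of a further step in hand: add 11.9 kcal/mol, keep 2.0 kcal/mol as margin; at least four of five counted steps lay inside. This step's own sum, 22.1 kcal/mol, misses the computed 20.4 kcal/mol by 1.7 kcal/mol: inside the margin.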